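`C[Si:1](C)(C)[C:6](c1cccc(C#N)c1)=[O:8]>>C[Si:1](C)(C)[O:8][C:6]c1cccc(C#N)c1`

`CC[C:6](=[O:8])[Si:1](C)(C)C>>CC[C:6][O:8][Si:1](C)(C)C`

Taken from left to right as drawn, the one reaction is a 1,2-shift of silicon from carbon to oxygen in an acylsilane and so is the other.

Common to the 3-cyanophenyl member and the ethyl member are the three reacting atoms Si1, C6 and O8, and the three methyl groups on Si1. The left-hand side of each reaction is a single molecule with a carbonyl group: C6 is double-bonded to O8 and singly bonded to Si1, and its third neighbour is the varied group. The right-hand side is again a single molecule. In it O8 bridges Si1 and C6, and C6 has two neighbours, O8 and the varied group, with no hydrogen on it: C6 is now a divalent carbon, a carbene centre. The Si1-O8 bond is new on the right-hand side. The Si1-C6 bond is lost. C6-O8 drops to a single bond. The one group that is changed is the substituent on C6. In the 3-cyanophenyl member it is a benzene ring, bound to C6 through a ring carbon and bearing the cyano group at the meta position. In the ethyl member it is a two-carbon chain, bound to C6 through its methylene carbon. On both sides of each reaction this group sits directly on C6, an atom whose bonds change.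

Structures are not part of the comparison: reactants and products are those of B3LYP-D3(BJ)/def2-SVP, and so are the harmonic frequencies; which member has the lower, that is the more negative, reaction energy is said only for differences above 1.0 kcal/mol; the four reaction energies are computed at B3LYP-D3(BJ)/def2-SVP for the gas phase; a reaction energy is, for both members, the difference between the reactant and the product, each at its lowest located minimum, left-hand side subtracted from right-hand side; in the free energies the temperature is 298.15 K and each molecule is an ideal gas at 1 atm. In electronic energy the 3-cyanophenyl member shows a reaction energy of 28.0 kcal/mol, the ethyl member one of 30.8 kcal/mol; the 3-cyanophenyl member's reaction energy is the lower of the two, by 2.8 kcal/mol. Taken in free energy, the reaction energy is 26.9 kcal/mol in the 3-cyanophenyl member's case and 29.8 kcal/mol in the ethyl member's; the difference comes to 2.9 kcal/mol, and the lower value belongs to the 3-cyanophenyl member. The difference, the ethyl member's reaction energy less the 3-cyanophenyl member's, is what a formal exchange would cost or give: the ethyl member's reaction forwards together with the 3-cyanophenyl member's backwards. The 3-cyanophenyl member's reaction energy shifts by -1.1 kcal/mol between electronic energy and free energy; the ethyl member's shifts by -1.0 kcal/mol; the difference was +2.8 kcal/mol and becomes +2.9 kcal/mol: a change of 0.1 kcal/mol. For 98 pairs from 80 reactions of the class, 0.4 kcal/mol is the median size of a difference's change, 0.8 kcal/mol that of a reaction energy's shift; in eight pairs out of ten the change is 0.6 kcal/mol or less; 47 pairs can be ranked in electronic energy, and in free energy the ranking is unchanged in 41, reversed in none and lost, as too close, in 6; this pair is part of that count. If a further pair from the class is to be judged, take the difference as it stands in electronic energy and use that value in free energy: eight pairs out of ten stay within 0.6 kcal/mol; of the 47 ranked pairs the ranking survives in 41; single reaction energies are shifted at least twice as much, 0.8 kcal/mol against 0.4 kcal/mol in the median; what is measured is the change of the kind of energy, not the error of the harmonic treatment. Held against that rule, this pair's difference changes by 0.1 kcal/mol, within the rule's 0.6 kcal/mol; and the 3-cyanophenyl member keeps the lower reaction energy from electronic energy to free energy.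

How often such an estimate holds was counted on some computed cases of the class; for further cases it may hold less often.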